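Start with what is drawn. In `C=[C:3]([C:5](C)=[O:2])[C:1](C)=O` the carbon C3 carries three things: a terminal methylene group through a double bond, and two acetyl groups. One acetyl group is attached through its carbonyl carbon C1. The other is attached through C5, whose carbonyl oxygen is O2. The product `C=[C:3]=[C:5](C)[O:2][C:1](C)=O` has the same atoms, but C1 now sits on O2 as part of an acetate ester, and C3 has become the middle carbon of an allene.

So the whole acetyl group built on C1 moves from carbon to oxygen. C1-C3 breaks. C1-O2 forms. C5-C3 rises to a double bond, and C5-O2 drops to a single bond. The four reacting atoms C1, C3, C5 and O2 make up a ring of four atoms at the transition state.

What would one say from the structures alone? The forecaster reasoned that O2 acts as the attacking partner and C1 as the carbon that takes it up. It therefore expected the grip of O2 on C1 to come before the release of C1 from C3. The forecaster judged the allenyl ester to be a less stable arrangement than the diketone, so the transition state should sit toward the product side. The forecaster thought that four-centre shifts of this kind are costly, and it expected the carbonyl on C1 to ease the cost somewhat. The forecaster assumed no intermediate, so the motion should pass over one saddle.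

Now the path itself, with two conventions set down beforehand. On the energies: unless something else is named, an energy here is an electronic energy at B3LYP-D3(BJ)/def2-SVP in the gas phase, and a barrier is counted from the minimum at the reactant end of the path. On the bonds: bond orders are Wiberg bond orders in the IAO basis.

The thing to watch on the way up is the pair of contacts that C1 keeps, one to the carbon it is leaving and one to the oxygen it is heading for. The calculation finds that 25% into the stretch of the path in which the bonds change, the electronic energy at B3LYP-D3(BJ)/def2-SVP in the gas phase stands at 32.2 kcal/mol above the minimum at the reactant end of the path; C1-O2 is 2.01 Å long (bond order 0.17), C1-C3 is 1.71 Å long (0.81).

Where does the top lie? According to the calculation, the transition state lies at 53% of the stretch of the path in which the bonds change. On the position of the saddle: the blind forecast that the transition state would be late does not hold: judged by how far the bond changes have come, the transition state is central.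

How high is it? The calculation gives a barrier of 55.4 kcal/mol in electronic energy above the minimum at the reactant end of the path at B3LYP-D3(BJ)/def2-SVP in the gas phase. Single points on the same geometries give a barrier of 57.3 kcal/mol in electronic energy above the minimum at the reactant end of the path at ωB97M-V/def2-TZVP//B3LYP-D3(BJ)/def2-SVP in the gas phase. On the height: the blind forecast of 40.0 kcal/mol for the barrier in electronic energy above the minimum at the reactant end of the path at B3LYP-D3(BJ)/def2-SVP in the gas phase was 15.4 kcal/mol too low.

Past the top, the same two contacts of C1 are again what to look at. The calculation finds that 73% into the stretch of the path in which the bonds change, the electronic energy at B3LYP-D3(BJ)/def2-SVP in the gas phase stands at 41.2 kcal/mol above the minimum at the reactant end of the path; C1-O2 is 1.48 Å long (bond order 0.83), C1-C3 is 2.30 Å long (0.08).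

Which of the two bonds to C1 moves when? For the new bond, C1-O2 is half changed at 51% of the stretch of the path in which the bonds change. For the old bond, C1-C3 is half changed at 48% of that stretch. On the sequence: the blind forecast that C1-O2 would change before C1-C3 along the path does not hold: along the path C1-C3 and C1-O2 change together.

What remains is the number of stages in the path. On that point, the forecast that the path would run in one stage holds: along the path the bonds change in one stage.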